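What is the barrier of the step `CC(=O)/[C:8](=[C:7](\C)[CH-:6][N+:9]#[C:3]C)[CH3:2]>>CC(=O)[C:8](/[C:7](C)=[CH:6]\[N:9]=[CH:3]\C)=[CH2:2]`, and what number does each kind of energy assign to the same saddle point?

The H2-C3 bond forms and the H2-C2 bond breaks, so H2 passes from the methyl carbon C2 to the nitrile carbon C3. Along the carbon chain, C2-C8 rises to a double bond, C8-C7 drops to a single bond and C7-C6 rises to a double bond, while at the nitrile end C3-N9 drops from a triple to a double bond. The formal charges on C6 and N9 in the reactant are gone in the product. As drawn, from left to right, this step is a [1,6] shift of hydrogen from a methyl group, cis to the dipole on the far carbon of the vinyl group, to the nitrile carbon of a C-vinyl nitrile ylide, giving a 2-azatriene.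

How high is the saddle point between the two minima, and how does that height read in each kind of energy? Where does the product end of the path lie relative to the reactant end? Unless something else is named, an energy here is an electronic energy at ωB97M-V/def2-TZVP on geometries from B3LYP-D3(BJ)/def2-SVP in the gas phase and a barrier is counted from the minimum at the reactant end of the path.

Bare electronic energy is the natural start, and for this hydrogen transfer the calculation finds a barrier of 12.1 kcal/mol at ωB97M-V/def2-TZVP//B3LYP-D3(BJ)/def2-SVP in the gas phase, in electronic energy, above the minimum at the reactant end of the path. Zero-point energy comes on the next rung, where the step shows a barrier of 9.9 kcal/mol at ωB97M-V/def2-TZVP//B3LYP-D3(BJ)/def2-SVP in the gas phase, in electronic energy with zero-point energy, above the minimum at the reactant end of the path. Thermal terms lead on to the enthalpy, and the step then carries a barrier of 9.1 kcal/mol at ωB97M-V/def2-TZVP//B3LYP-D3(BJ)/def2-SVP in the gas phase, in enthalpy, above the minimum at the reactant end of the path. Harmonic free energy is the next kind, with a barrier of 11.0 kcal/mol at ωB97M-V/def2-TZVP//B3LYP-D3(BJ)/def2-SVP in the gas phase, in free energy (harmonic, 1 atm), above the minimum at the reactant end of the path. Treating the low modes after Grimme, the computed figure becomes a barrier of 10.7 kcal/mol at ωB97M-V/def2-TZVP//B3LYP-D3(BJ)/def2-SVP in the gas phase, in free energy (low modes after Grimme, 1 atm), above the minimum at the reactant end of the path.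

The standard state of a free energy for dissolved species is the fixed reference concentration at which each species is taken to stand. With that reference in place, the harmonic treatment carries a barrier of 11.0 kcal/mol at ωB97M-V/def2-TZVP//B3LYP-D3(BJ)/def2-SVP in the gas phase, in free energy (harmonic, 1 M), above the minimum at the reactant end of the path. The low-mode treatment carries a barrier of 10.7 kcal/mol at ωB97M-V/def2-TZVP//B3LYP-D3(BJ)/def2-SVP in the gas phase, in free energy (low modes after Grimme, 1 M), above the minimum at the reactant end of the path.

Where the step leads is the last question. The step has a -24.8 kcal/mol reaction energy at ωB97M-V/def2-TZVP//B3LYP-D3(BJ)/def2-SVP in the gas phase, in electronic energy, between the minima at the two ends of the path. The calculation gives a -16.7 kcal/mol reaction energy at B3LYP-D3(BJ)/def2-SVP in the gas phase, in electronic energy, between the minima at the two ends of the path.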